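Note to self, read the drawing atom by atom: `COC(=O)C[C:5](=[O:3])[Si:1](C)(C)C>>COC(=O)C[C:5][O:3][Si:1](C)(C)C`. Si1 carries three methyl groups, and its fourth bond goes to C5. C5 is a carbonyl carbon, double-bonded to O3, and its remaining neighbour is a methylene carbon. That methylene carbon is bonded to the ester group, a methyl ester, which gives the molecule two carbonyl groups with one carbon between them: the ester's and the one at C5, which has silicon directly on it. O3 has no neighbour besides C5 in the reactant.

One step, one migrating atom: silicon travels from carbon to the adjacent oxygen. Si1-C5 breaks, Si1-O3 forms, and C5-O3 drops to a single bond. The product is new at both ends of the old carbonyl: O3 now has two single bonds, an ether-type oxygen, and C5 is a carbene carbon with just two neighbours, O3 and the methylene carbon.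

As drawn, this reaction is a 1,2-shift of silicon from carbon to oxygen in an acylsilane; a card (a summary in numbers, counted over reactions of one class) of that class is counted over 48 such reactions that we have computed ourselves; these reactions all start from an acylsilane with three hydrogens or three methyl groups on silicon, or an acetylsilane with two hydrogens and a carbon group on silicon. Electronic energies throughout, at ωB97M-V/def2-TZVP//B3LYP-D3(BJ)/def2-SVP in the gas phase; barriers are measured from the minimum at the reactant end of the path. From 27.7 kcal/mol to 30.5 kcal/mol run the middle eight tenths of the card's barriers; the median of all is 29.3 kcal/mol. For a member left out, the estimate by the others' median lies 0.9 kcal/mol from its calculated barrier on the mean; it comes within two kcal/mol for 85% of the members. Left out in its turn, this reaction is given 29.3 kcal/mol. Computed, this reaction's barrier comes to 30.5 kcal/mol. Against the card's middle eight tenths this barrier lies at the span's upper edge, within 0.1 kcal/mol of that end. 1.2 kcal/mol too low: so the estimate came out, a miss larger than the card's mean error of 0.9 kcal/mol. At the saddle point, for Si1-O3 eight of ten of the card's reactions have 1.81 Å to 1.89 Å, the card estimates 1.84 Å, and the calculation gives 1.89 Å; for Si1-C5 eight of ten of the card's reactions have 2.04 Å to 2.09 Å, the card estimates 2.06 Å, and the calculation gives 2.05 Å.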